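The bonds to be made in `C=C[C:3]#[N+:1][O-:8].CSC1=CC(=O)[CH:5]=[CH:2]C1=O>>C=C[C:3]1=[N:1][O:8][C@H:5]2C(=O)C=C(SC)C(=O)[C@@H:2]12` are C3-C2 and O8-C5. As drawn, no bond breaks. C2-C5 drops to a single bond, C3-N1 drops from a triple to a double bond, and the atoms C3, N1, O8, C5 and C2 end up in one new ring of five. As drawn, from left to right, this step is a 1,3-dipolar cycloaddition of a nitrile oxide to an alkene. At the transition state the reacting atoms form a ring of five atoms. This discussion concerns that one saddle point.

How high is it? Is its height a single number, or does the number depend on the kind of energy quoted and on the point from which the count starts? The convention has to be fixed before any value can be read. Unless something else is named, barriers are counted from the separated molecules and given in electronic energy, in the gas phase, at ωB97M-V/def2-TZVP//B3LYP-D3(BJ)/def2-SVP.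

On that footing the calculation finds a barrier that comes to 9.2 kcal/mol above the separated molecules, in electronic energy at ωB97M-V/def2-TZVP//B3LYP-D3(BJ)/def2-SVP in the gas phase. The first correction to the bare electronic energy is the zero-point energy, and with it the saddle point carries a barrier that comes to 10.0 kcal/mol above the separated molecules, in electronic energy with zero-point energy at ωB97M-V/def2-TZVP//B3LYP-D3(BJ)/def2-SVP in the gas phase. Enthalpy is next, with a barrier that comes to 9.5 kcal/mol above the separated molecules, in enthalpy at ωB97M-V/def2-TZVP//B3LYP-D3(BJ)/def2-SVP in the gas phase. Free energy comes after that, in its harmonic form, where the calculation has a barrier that comes to 22.9 kcal/mol above the separated molecules, in free energy (harmonic, 1 atm) at ωB97M-V/def2-TZVP//B3LYP-D3(BJ)/def2-SVP in the gas phase. At B3LYP-D3(BJ)/def2-SVP in the gas phase, free energy (harmonic, 1 atm) in place of electronic energy raises the barrier, counted from the separated molecules, by 13.7 kcal/mol. The treatment of the low modes is the next choice, and it yields a barrier that comes to 23.7 kcal/mol above the separated molecules, in free energy (low modes after Grimme, 1 atm) at ωB97M-V/def2-TZVP//B3LYP-D3(BJ)/def2-SVP in the gas phase.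

A standard state is the fixed reference concentration of each dissolved species to which a free energy is referred. In the harmonic treatment, that reference gives a barrier that comes to 21.0 kcal/mol above the separated molecules, in free energy (harmonic, 1 M) at ωB97M-V/def2-TZVP//B3LYP-D3(BJ)/def2-SVP in the gas phase. With the low modes treated as above, the same reference gives a barrier that comes to 21.8 kcal/mol above the separated molecules, in free energy (low modes after Grimme, 1 M) at ωB97M-V/def2-TZVP//B3LYP-D3(BJ)/def2-SVP in the gas phase.

All of these values share one zero, the separated molecules. The two partners also form a complex, which offers a second zero. Counted from the complex of the two partners the barrier in electronic energy at B3LYP-D3(BJ)/def2-SVP in the gas phase is 10.0 kcal/mol higher than counted from the separated molecules. Keep basis-set superposition in mind: with a double-zeta basis, partners that sit close use each other's basis functions, so the complex and the saddle point both come out a few kcal/mol too low relative to the separated molecules. That complex is the minimum at the reactant end of the path. Counted from it, the calculation has a barrier that comes to 16.6 kcal/mol above the complex of the two partners, in electronic energy at ωB97M-V/def2-TZVP//B3LYP-D3(BJ)/def2-SVP in the gas phase. In free energy the same minimum carries a barrier that comes to 18.5 kcal/mol above the complex of the two partners, in free energy (harmonic, 1 M) at ωB97M-V/def2-TZVP//B3LYP-D3(BJ)/def2-SVP in the gas phase.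

Where does the step lead? The step has a reaction energy that comes to -23.2 kcal/mol between the minima at the two ends of the path, in electronic energy at B3LYP-D3(BJ)/def2-SVP in the gas phase. It also shows a reaction energy that comes to -32.9 kcal/mol between the minima at the two ends of the path, in electronic energy at ωB97M-V/def2-TZVP//B3LYP-D3(BJ)/def2-SVP in the gas phase.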